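`CO[C:6](=[O:1])[CH-:7][N+:8]#[C:2]c1ccc(F)cc1>>CO[c:6]1[o:1][c:2](-c2ccc(F)cc2)[n:8][cH:7]1`

`COC(=O)c1ccc([C:2]#[N+:8][CH-:7][C:6](OC)=[O:1])cc1>>COC(=O)c1ccc(-[c:2]2[o:1][c:6](OC)[cH:7][n:8]2)cc1`

Each of the two reactions drawn here, read from left to right, is a ring closure of a C-acyl nitrile ylide to an oxazole.

The reacting core is the same in the 4-fluorophenyl member and the 4-(methoxycarbonyl)phenyl member. Each reactant is an open chain that starts from a methyl ester: the carbonyl carbon C6 carries the oxygen O1 and a methoxy group, and it is bonded to C7. C7 bears one hydrogen and a formal negative charge. Its other neighbour is N8, which bears a formal positive charge and is triple-bonded to C2. In each member one new bond is drawn, C2-O1, and it closes a ring of five atoms: O1, C2, N8, C7 and C6. No bond is drawn as breaking. C2-N8 drops to a double bond, C6-O1 drops to a single bond, and C7-C6 rises to a double bond.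

The one group that is changed is the aryl group on C2, an atom that gains a bond. The difference between the two aryl groups stands further off from the reacting atoms, on the ring carbon opposite the one bonded to C2: the 4-fluorophenyl member has a fluorine atom there, and the 4-(methoxycarbonyl)phenyl member has a methyl ester group. Each product is an oxazole that keeps its aryl group on C2, with the methoxy group on C6 and a hydrogen on C7.

A barrier means, for both members, the height above the reactant at its lowest located minimum; two barriers that lie 1.0 kcal/mol or less apart count as too close to call; no structure is optimised anew for either level: the geometries are those of B3LYP-D3(BJ)/def2-SVP; the barriers are given in electronic energy, in the gas phase.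

The barriers at B3LYP/def2-SVP are 8.2 kcal/mol for the 4-fluorophenyl member and 7.4 kcal/mol for the 4-(methoxycarbonyl)phenyl member; the gap, 0.8 kcal/mol, is too close to call.

For the 4-fluorophenyl member the barrier at B3LYP-D3(BJ)/def2-SVP is 7.1 kcal/mol, for the 4-(methoxycarbonyl)phenyl member it is 6.0 kcal/mol; the gap is 1.1 kcal/mol, and the lower barrier is the 4-(methoxycarbonyl)phenyl member's.

The barriers move by -1.1 kcal/mol for the 4-fluorophenyl member and by -1.4 kcal/mol for the 4-(methoxycarbonyl)phenyl member between B3LYP/def2-SVP and B3LYP-D3(BJ)/def2-SVP; taken as the 4-(methoxycarbonyl)phenyl member's barrier less the 4-fluorophenyl member's, the gap is -0.8 kcal/mol at B3LYP/def2-SVP and -1.1 kcal/mol at B3LYP-D3(BJ)/def2-SVP, a move of 0.3 kcal/mol.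

For the 39 pairs counted in this class, which 40 reactions make up, a gap moves by 0.2 kcal/mol in the median where a barrier moves by 0.5 kcal/mol (sizes alone), and by 0.4 kcal/mol or less in eight pairs of ten; among the 16 pairs with a called gap at B3LYP/def2-SVP the order is the same at B3LYP-D3(BJ)/def2-SVP for 16, the other way round for none and too close to call for none; this pair is among those counted.

When a further pair of the class is taken up, take the gap at B3LYP/def2-SVP as the estimate of the gap at B3LYP-D3(BJ)/def2-SVP, usually to within 0.4 kcal/mol; a single barrier is another matter: its median move, 0.5 kcal/mol, is at least twice the gap's, 0.2 kcal/mol; the 0.4 kcal/mol comes from the spread of the gaps' moves and says nothing of the error of either level.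

Here the gap moves by 0.3 kcal/mol, which is within the allowance of 0.4 kcal/mol; too close to call at B3LYP/def2-SVP, the pair's order is called at B3LYP-D3(BJ)/def2-SVP: the 4-(methoxycarbonyl)phenyl member has the lower barrier.

How often such an estimate holds was counted on some computed cases of the class; for further cases it may hold less often.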